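Which bonds have to be made and broken in `CC[N+:4](=[CH2:9])[O-:8].C/[N:3]=[CH:2]/CC(F)(F)F>>CC[N:4]1[CH2:9][N:3](C)[C@@H:2](CC(F)(F)F)[O:8]1`?

The step drawn here, read from left to right, is a 1,3-dipolar cycloaddition of a nitrone to an imine.

Two bonds form: C9-N3 and O8-C2. No bond is drawn as breaking outright. C9-N4 drops to a single bond, and N3-C2 drops to a single bond.

What does each molecule bring to these bonds? The nitrone `CC[N+:4](=[CH2:9])[O-:8]` has N4 at its centre, with a formal positive charge, an ethyl group, a double bond to the methylene end C9 and a single bond to O8, which has a formal negative charge. The imine `C/[N:3]=[CH:2]/CC(F)(F)F` has a methyl group on N3, and its carbon C2 bears one hydrogen and a methylene that carries a trifluoromethyl group.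

What is new in the product? `CC[N:4]1[CH2:9][N:3](C)[C@@H:2](CC(F)(F)F)[O:8]1` has a ring closed through N4, C9, N3, C2 and O8. The formal charges on N4 and O8 are gone, C9 is a methylene between N4 and N3, and C2 is a stereocentre bearing O8, N3, its hydrogen and its side chain.

One level throughout, B3LYP-D3(BJ)/def2-SVP, gas phase, geometries and harmonic frequencies included; in this class two molecules meet at the saddle point; each barrier is taken from the separated molecules. The path computed for this step runs through the exo saddle point.

The zero-point energy is the vibrational energy left at absolute zero; the saddle point's share less the starting point's is added to the electronic barrier.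

This step's barrier: 11.6 kcal/mol in electronic energy, 13.2 kcal/mol with zero-point energy; the correction is +1.6 kcal/mol.

Four in five of 64 counted steps of the class show a correction from +1.6 kcal/mol to +2.2 kcal/mol, median +2.0 kcal/mol; this step's correction lies at the lower end of that range.

With 2.0 kcal/mol added, the electronic barrier met the barrier with zero-point energy within 0.4 kcal/mol in at least four of five counted steps; the same serves for a further step of the class.

This step's own sum, 13.6 kcal/mol, misses the computed 13.2 kcal/mol by 0.4 kcal/mol: inside the margin.

How often such an estimate holds was counted on some computed cases of the class; for further cases it may hold less often.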